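In `C[C@@H:7]1[C:6](=O)[CH:4]=[C:9]1c1ccco1>>C/[CH:7]=[C:9](\c1ccco1)[CH:4]=[C:6]=O` the ring opens: C6-C7 breaks, C4-C9 drops to a single bond, C6-C4 rises to a double bond and C9-C7 rises to a double bond. No two atoms that start apart become bonded. The reactant is a ketone built on a four-membered carbon ring, in which C7 is joined to C6 and C9, and C4 stands between C6 and C9. C6 is the carbonyl carbon of that ring. C4 carries one hydrogen and is the alkene partner of C9. C9 carries a furan ring, attached through a furan carbon next to the furan oxygen. C7 is a stereogenic centre with a methyl group and one hydrogen. The product is an open chain with the methyl group at one end and the carbonyl oxygen at the other. C6 now bears two double bonds, one to C4 and one to oxygen, and carries no other group. The double bond at C7 is a stereogenic one, drawn in the (Z) form. 41 reactions that we have computed ourselves make up a card (a summary in numbers, counted over reactions of one class) of this reaction's class: each is, as drawn, an electrocyclic ring opening of a cyclobutenone to a vinylketene; without exception they start from a 4-methylcyclobutenone with a group at position 3; of each the card counts the path that forms the new stereogenic double bond in the (Z) form. Energies are electronic energies at ωB97M-V/def2-TZVP//B3LYP-D3(BJ)/def2-SVP in the gas phase; a barrier counts from the minimum at the reactant end of the path. With 27.9 kcal/mol as their median, eight of ten of the card's barriers fall between 27.0 kcal/mol and 31.3 kcal/mol. Estimating each member by the median of all the others gives a mean absolute error of 1.0 kcal/mol, and 83% of the members come out within two kcal/mol. Without this reaction in the count the card's median, its estimate, is 27.9 kcal/mol. This reaction's own calculation finds a barrier of 27.9 kcal/mol. Of the card's barriers eight in ten fill a range, and this one lies inside it. Estimate and calculation agree to the tenth, where the card's mean error is 1.0 kcal/mol. At the saddle point, for C6-C7 the card's middle eight tenths run from 2.08 Å to 2.12 Å, the card's estimate is 2.09 Å, the calculated length 2.11 Å.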